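Start with what the forecaster could see, and what stayed hidden. On view were the two drawn sides of the step, the list of bonds that change, and the method to be used. Hidden was every number of the calculation. The reactant is `OC1COC1`, a ring of four atoms, three carbons and one oxygen, with a hydroxyl group on the carbon opposite the ring oxygen. The products are `[H][H]` and the ketone `O=C1COC1`. With labels the step reads `C1OC[CH:9]1[OH:1]>>[H][H].C1OC[C:9]1=[O:1]`.

What has to happen? C9-H9 breaks, O1-H1 breaks, and H1-H9 forms. O1-C9 rises to a double bond. The four reacting atoms, O1, H1, H9 and C9, close a ring of four at the transition state.

How did the forecaster go on from there? The forecaster pictured one step in which both hydrogens leave and bond to each other. It reasoned that two hydrogens on adjacent atoms would have to approach each other through badly bent bonds. It reasoned that the new bond between them could only partly pay for the two bonds being given up. On the cyclic ether, the forecaster thought that C9 would be somewhat reluctant to go planar, and that this should push the barrier slightly upward. The ring oxygen was thought to sit too remote from the reacting atoms to help. So a very costly step was expected.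

And the look of the transition state? The forecaster assumed an energy cost for the whole step, and it reasoned that this would push the transition state toward the product side. You would then expect the bond between the two hydrogens to be largely made, only somewhat stretched beyond its final length. The bond from carbon to hydrogen was expected to be well past its midpoint of breaking.

Now to the calculation, geometry before energy. At the saddle point it gives H1-H9 at 1.02 Å and C9-H9 at 1.48 Å and O1-H1 at 1.36 Å at the transition state. For reference, the reactant starts from a C9-H9 distance of 1.10 Å at the reactant end of the path, and the free dihydrogen ends at an H1-H9 distance of 0.76 Å at the product end of the path.

How far has each bond come? One convention is needed here: the charges are IAO charges and the bond orders are of Wiberg's kind, in the IAO basis, at B3LYP-D3(BJ)/def2-SVP. By that count, H1-H9 has made 27% of its change in bond order at the transition state, and C9-H9 has made 60% of its change in bond order. On this measure, the bond between the hydrogens falls short of the forecast that it would be largely made. For the hydroxyl bond, O1-H1 has made 78% of its change in bond order. Over the set, the three forming and breaking bonds have made 55% of their change in bond order on average. As to the course of the path, the path has a single stage.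

How high is the climb? Here a second convention comes in: the level is ωB97M-V/def2-TZVP//B3LYP-D3(BJ)/def2-SVP in the gas phase and the energies are given in electronic energy, unless something else is named; a barrier is counted from the minimum at the reactant end of the path. The calculation gives a barrier of 89.3 kcal/mol in electronic energy above the minimum at the reactant end of the path at ωB97M-V/def2-TZVP//B3LYP-D3(BJ)/def2-SVP in the gas phase.

That leaves the verdicts, item by item. On the new bond between the hydrogens: the blind forecast of 0.97 Å for H1-H9 at the transition state came out 0.05 Å too short, which counts as a hit. On the bond from carbon to hydrogen: the forecast of 1.48 Å for C9-H9 came out exactly right, which counts as a hit. On the position of the saddle point: the blind forecast that the transition state would be late does not hold: the transition state is central. On the barrier: the blind forecast of 85.0 kcal/mol for the barrier in electronic energy above the minimum at the reactant end of the path at ωB97M-V/def2-TZVP//B3LYP-D3(BJ)/def2-SVP in the gas phase came out 4.3 kcal/mol too low.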